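I start from the drawing: `[H]/N=[C:6](/C[O:9][CH:3]=O)[N:7]=C`. C6 is an imine carbon. It carries an imine nitrogen with its hydrogen, a methylene group, and N7. N7 in turn is doubly bonded to a terminal methylene. The methylene on C6 leads to O9, and O9 is bonded to C3, the formyl carbon, which has its own carbonyl oxygen and one hydrogen.

Now the products: `[H]/N=[C:6]1/C[O:9]1` and `C=[N:7][CH:3]=O`. I compare atom by atom. In the second product the formyl carbon is attached to nitrogen, so C3-N7 forms. The formyl carbon has left the ester oxygen, so C3-O9 breaks. In the other product O9 is joined to C6 and a three-membered ring is drawn, so C6-O9 forms. The nitrogen is gone from the imine carbon, so C6-N7 breaks. Two bonds form, two break. The four reacting atoms, C3, N7, C6 and O9, make a ring of four atoms at the transition state.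

I write down what is open. Where do the four atoms stand at the start of the stretch in which the bonds change? Do the four bonds change as one set, or one after the other? Where on the path is the transition state, and how high is it?

I need conventions. For energies, barriers are counted from the minimum at the reactant end of the path; unless something else is named they are given in electronic energy, in the gas phase, at B3LYP-D3(BJ)/def2-SVP. For bonds, by bond order is meant the Wiberg bond order in the IAO basis.

I go to the reactant end and look at the two contacts across the ring, next to the two bonds that are still drawn. In the calculation, at 1% of the stretch of the path in which the bonds change the electronic energy at B3LYP-D3(BJ)/def2-SVP in the gas phase is 16.5 kcal/mol above the minimum at the reactant end of the path, with C3-N7 at 2.23 Å (bond order 0.11), C6-O9 at 2.32 Å (0.02), C3-O9 at 1.38 Å (1.00), C6-N7 at 1.40 Å (1.06).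

Next question: the sequence. I pair the bonds at the formyl carbon with the bonds at the imine carbon. Along the path C3-N7 changes before C6-O9. On the breaking side, along the path C6-N7 lags behind C3-O9. I put marks on the path for this: C3-N7 is half changed at 33% of the stretch of the path in which the bonds change, and C6-O9 is half changed at 72% of that stretch.

Now the location of the top. The computed path says that the transition state comes at 73% of that stretch. I look at all four distances there: at 73% of the stretch of the path in which the bonds change the electronic energy at B3LYP-D3(BJ)/def2-SVP in the gas phase is 76.2 kcal/mol above the minimum at the reactant end of the path, with C3-N7 at 1.47 Å (bond order 0.89), C6-O9 at 1.65 Å (0.57), C3-O9 at 2.33 Å (0.12), C6-N7 at 1.68 Å (0.59).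

How high is that as a barrier? The path itself has a 76.2 kcal/mol barrier in electronic energy above the minimum at the reactant end of the path at B3LYP-D3(BJ)/def2-SVP in the gas phase. The single-point check on the same geometry returns a 76.7 kcal/mol barrier in electronic energy above the minimum at the reactant end of the path at ωB97M-V/def2-TZVP//B3LYP-D3(BJ)/def2-SVP in the gas phase.

What remains is the product end. I look at the three-membered ring bond and at the separation of the two fragments: at 98% of the stretch of the path in which the bonds change the electronic energy at B3LYP-D3(BJ)/def2-SVP in the gas phase is 56.5 kcal/mol above the minimum at the reactant end of the path, with C3-N7 at 1.38 Å (bond order 1.10), C6-O9 at 1.37 Å (0.97), C3-O9 at 2.58 Å (0.02), C6-N7 at 2.19 Å (0.10).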